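Study notes: one saddle point can carry several barriers, all correct, so I am sorting them here. The step as drawn: `CC(C)(C)/[N:4]=[C:3](\C)[N:8](C)[C:5](C)=O>>CC(C)(C)[N:4]([C:5](C)=O)/[C:3](C)=[N:8]/C`. On the left, N8 carries a methyl group and the acetyl group, whose carbonyl carbon is C5. N4 carries a tert-butyl group and is double-bonded to C3, and C3 has a methyl group of its own. On the right, the acetyl group sits on N4 beside the tert-butyl group, and N8, still with its methyl group, is the double-bonded nitrogen. As drawn, from left to right, this step is a 1,3-shift of an acyl group between the two nitrogens of an amidine. Reading the drawing, C5-N8 breaks and C5-N4 forms. N8-C3 rises to a double bond, and C3-N4 drops to a single bond.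

The forecaster pictured C5 bonded partly to both nitrogens at once. It reasoned that C5 would have to turn roughly tetrahedral while bridging them. It also expected the conjugation between the amidine and the carbonyl to be partly interrupted. The forecaster concluded that these costs would set the barrier. For the energy of the step, the forecaster assumed that the two amides would be electronically similar. It expected the acetyl group to twist partly out of conjugation once it shared a nitrogen with the tert-butyl group. The forecaster concluded that the step would be uphill.

Convention first: energies are given in electronic energy at ωB97M-V/def2-TZVP//B3LYP-D3(BJ)/def2-SVP in the gas phase, unless something else is named, and a barrier is counted from the reactant at its lowest located minimum. The calculation gives a barrier of 27.5 kcal/mol in electronic energy above the reactant at its lowest located minimum at ωB97M-V/def2-TZVP//B3LYP-D3(BJ)/def2-SVP in the gas phase. The blind forecast of 28.0 kcal/mol for the barrier in electronic energy above the reactant at its lowest located minimum at ωB97M-V/def2-TZVP//B3LYP-D3(BJ)/def2-SVP in the gas phase lies 0.5 kcal/mol over the calculated value and counts as a hit.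

Now the kind of energy, starting from that bare electronic climb. Zero-point energy comes in with a barrier of 25.9 kcal/mol in electronic energy with zero-point energy above the reactant at its lowest located minimum at ωB97M-V/def2-TZVP//B3LYP-D3(BJ)/def2-SVP in the gas phase. Enthalpy stands next, with a barrier of 25.8 kcal/mol in enthalpy above the reactant at its lowest located minimum at ωB97M-V/def2-TZVP//B3LYP-D3(BJ)/def2-SVP in the gas phase. Then comes a barrier of 26.5 kcal/mol in free energy (harmonic, 1 atm) above the reactant at its lowest located minimum at ωB97M-V/def2-TZVP//B3LYP-D3(BJ)/def2-SVP in the gas phase. Going from electronic energy to free energy (harmonic, 1 atm) at B3LYP-D3(BJ)/def2-SVP in the gas phase moves the barrier, counted from the reactant at its lowest located minimum, by 1.0 kcal/mol, which counts as about the same. Treating the low modes differently brings a barrier of 26.1 kcal/mol in free energy (low modes after Grimme, 1 atm) above the reactant at its lowest located minimum at ωB97M-V/def2-TZVP//B3LYP-D3(BJ)/def2-SVP in the gas phase. The standard state of a free energy for a dissolved species is the fixed reference concentration at which that species is counted. On the molar scale the harmonic treatment gives a barrier of 26.5 kcal/mol in free energy (harmonic, 1 M) above the reactant at its lowest located minimum at ωB97M-V/def2-TZVP//B3LYP-D3(BJ)/def2-SVP in the gas phase. The low-mode treatment on that scale gives a barrier of 26.1 kcal/mol in free energy (low modes after Grimme, 1 M) above the reactant at its lowest located minimum at ωB97M-V/def2-TZVP//B3LYP-D3(BJ)/def2-SVP in the gas phase.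

Next, the starting point of the count. The minimum at the reactant end of the path is a zero of its own, and from it the climb comes to a barrier of 26.2 kcal/mol in electronic energy above the minimum at the reactant end of the path at ωB97M-V/def2-TZVP//B3LYP-D3(BJ)/def2-SVP in the gas phase.

Where does the step lead? The two sides have a reaction energy of 2.4 kcal/mol in electronic energy between the separate, relaxed molecules of the two sides at ωB97M-V/def2-TZVP//B3LYP-D3(BJ)/def2-SVP in the gas phase. The blind forecast of 6.0 kcal/mol for the reaction energy in electronic energy between the separate, relaxed molecules of the two sides at ωB97M-V/def2-TZVP//B3LYP-D3(BJ)/def2-SVP in the gas phase lies 3.6 kcal/mol over the calculated value. The path ends have a reaction energy of 1.1 kcal/mol in electronic energy between the minima at the two ends of the path at ωB97M-V/def2-TZVP//B3LYP-D3(BJ)/def2-SVP in the gas phase. A companion figure is a reaction energy of 2.1 kcal/mol in electronic energy between the minima at the two ends of the path at B3LYP-D3(BJ)/def2-SVP in the gas phase.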